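Notes to self on the ring closure of `C[C:2](C)=[CH:4][N:7]=[C:9]=N` to `[H]/N=[C:9]1/[N:7]=[CH:4][C:2]1(C)C`.

Start with what sits where. C2 carries two methyl groups and is double-bonded to C4, which has one hydrogen. C4 is bonded to N7, and N7 is double-bonded to C9. C9 is the middle carbon of a cumulated unit, with a terminal nitrogen-hydrogen group on its other side. The chain C2, C4, N7, C9 is open in the reactant.

In the product C2 is joined to C9, so the one new bond is C2-C9, which forms. C2-C4 drops to a single bond. C4-N7 rises to a double bond. N7-C9 drops to a single bond. The two methyl groups stay on C2, now a carbon with four carbon neighbours, and the terminal nitrogen stays double-bonded to C9 outside the ring. At the saddle point the reacting atoms form a ring of four atoms.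

The saddle point and the minima on both sides were optimised at B3LYP-D3(BJ)/def2-SVP; the other levels are single points on those geometries. Questions to keep open: how high is the climb to this saddle point? How much does the number move when the level changes? Which way does it move?

Convention for the energies: barriers are counted from the minimum at the reactant end of the path; unless something else is named they are given in electronic energy, in the gas phase, at B3LYP-D3(BJ)/def2-SVP.

For the closure the calculation gives a barrier of 47.4 kcal/mol in electronic energy above the minimum at the reactant end of the path at B3LYP-D3(BJ)/def2-SVP in the gas phase. The same closure comes out with a barrier of 48.1 kcal/mol in electronic energy above the minimum at the reactant end of the path at B3LYP/def2-SVP//B3LYP-D3(BJ)/def2-SVP in the gas phase. The third level gives a barrier of 43.3 kcal/mol in electronic energy above the minimum at the reactant end of the path at ωB97M-V/def2-TZVP//B3LYP-D3(BJ)/def2-SVP in the gas phase.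

Reaction energies, same order of levels. The calculation gives an 18.5 kcal/mol reaction energy in electronic energy between the minima at the two ends of the path at B3LYP-D3(BJ)/def2-SVP in the gas phase. Next comes a 19.0 kcal/mol reaction energy in electronic energy between the minima at the two ends of the path at B3LYP/def2-SVP//B3LYP-D3(BJ)/def2-SVP in the gas phase. Then comes a 10.3 kcal/mol reaction energy in electronic energy between the minima at the two ends of the path at ωB97M-V/def2-TZVP//B3LYP-D3(BJ)/def2-SVP in the gas phase.

Now the shifts against the geometry's own level. According to the calculation, going from B3LYP-D3(BJ)/def2-SVP to B3LYP/def2-SVP//B3LYP-D3(BJ)/def2-SVP, in electronic energy in the gas phase, moves the barrier, counted from the minimum at the reactant end of the path, by 0.7 kcal/mol, which counts as about the same. According to the calculation, going from B3LYP-D3(BJ)/def2-SVP to ωB97M-V/def2-TZVP//B3LYP-D3(BJ)/def2-SVP, in electronic energy in the gas phase, lowers the barrier, counted from the minimum at the reactant end of the path, by 4.1 kcal/mol.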